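Look at what stands around the reacting atoms in `O=[C:8]([O-:1])[C@@H](Oc1ccc2ccccc2c1)Cc1ccccc1.[CH3:9][Br:6]>>c1cc(ccc1)C[C@@H]([C:8]([O:1][CH3:9])=O)Oc1ccc2c(c1)cccc2.[Br-:6]`. On the left, O1 is the charged oxygen of a carboxylate. Its carbon, C8, also bears a second oxygen and is joined to a stereocentre carrying a benzyl group and an ether oxygen linked to a naphthalene ring. C9 is a plain methyl carbon, with three hydrogens and Br6 as its neighbours. On the right, O1-C9 is a new bond, C9-Br6 is lost, and the substrate has become a methyl ester beside a bromide ion. What happens here is a substitution of halide by a carboxylate.

Three things stay open. What is the barrier? What becomes of that height when the kind of energy changes? From where is it counted?

As for the height, energies are gas-phase electronic energy, measured from the separate molecules, if nothing else is said. Both energies and geometries are those of the neural network potential OrbMol v2. The calculation gives the saddle point a barrier of 3.0 kcal/mol, in electronic energy, above the separate molecules. The path was traced from a single starting conformer.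

Next among the kinds of energy comes free energy, with its low modes. In the treatment after Grimme, each vibration's entropy lies between that of a harmonic oscillator and that of a free rotor, the softer vibrations lying closer to the rotor, while zero-point energy and enthalpy stay harmonic. For this saddle point the computed value is a barrier of 14.8 kcal/mol, in free energy (1 atm, 298 K, low modes after Grimme), above the isolated molecules. The barrier from the separate molecules rises by 11.8 kcal/mol when free energy is used instead of electronic energy.

Now the zero of the count. Two partners offer two choices: each molecule on its own, or both held together as one unit at a minimum of their own. On the second choice the saddle point carries a barrier of 14.2 kcal/mol, in electronic energy, above the complex of both partners. Counting from the two partners' complex instead of the separate molecules puts 11.2 kcal/mol on the electronic barrier. The same saddle point, on that second zero, also carries a barrier of 15.5 kcal/mol, in free energy, above the partners' complex. The potential mimics ωB97M-V with def2-TZVPD.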